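Three bonds are at stake in `Clc1cc[n:3]cc1.[CH2:8]1[O:1][O:7]1>>Clc1cc[n+:3]([O-:1])cc1.[CH2:8]=[O:7]`: N3-O1 forms, while O1-O7 and O1-C8 break. As drawn, from left to right, this step is an oxidation of a pyridine at nitrogen to its N-oxide by a dioxirane. As drawn, `[CH2:8]1[O:1][O:7]1` is a three-membered ring of one carbon and two oxygens, and `Clc1cc[n:3]cc1` carries a ring nitrogen, N3, that ends up holding O1. C8 and O7 remain as `[CH2:8]=[O:7]`, and O7-C8 rises to a double bond.

The saddle point and the minima on both sides of it were optimised at B3LYP-D3(BJ)/def2-SVP in the gas phase, and every other level here is a single point on those same structures. A barrier in a paper always belongs to some level, and I want to see what that means for this one step. How high is the pass at the geometry's own level? What comes back when the same structures go to other levels?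

Unless something else is named, an energy here is an electronic energy at B3LYP-D3(BJ)/def2-SVP in the gas phase and a barrier is counted from the separated molecules. The calculation puts the pass at an 11.6 kcal/mol barrier in electronic energy above the separated molecules at B3LYP-D3(BJ)/def2-SVP in the gas phase. A single point with just the basis set changed gives an 11.9 kcal/mol barrier in electronic energy above the separated molecules at B3LYP-D3(BJ)/def2-TZVP//B3LYP-D3(BJ)/def2-SVP in the gas phase. The next single point on these structures gives a 15.2 kcal/mol barrier in electronic energy above the separated molecules at B3LYP/6-31G(d)//B3LYP-D3(BJ)/def2-SVP in the gas phase. Back on the basis set of the geometry's own level, with another functional in place, the result is a 15.4 kcal/mol barrier in electronic energy above the separated molecules at PBE0-D3(BJ)/def2-SVP//B3LYP-D3(BJ)/def2-SVP in the gas phase. The remaining single point gives a 17.9 kcal/mol barrier in electronic energy above the separated molecules at ωB97X-D/6-311+G(d,p)//B3LYP-D3(BJ)/def2-SVP in the gas phase.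

Now the energy between the two sides of the reaction, in the same order of levels. The geometry's own level gives a reaction energy that comes to -32.9 kcal/mol in electronic energy between the separate, relaxed molecules of the two sides at B3LYP-D3(BJ)/def2-SVP in the gas phase. With just the basis set changed, the result is a reaction energy that comes to -31.4 kcal/mol in electronic energy between the separate, relaxed molecules of the two sides at B3LYP-D3(BJ)/def2-TZVP//B3LYP-D3(BJ)/def2-SVP in the gas phase. The next single point gives a reaction energy that comes to -27.9 kcal/mol in electronic energy between the separate, relaxed molecules of the two sides at B3LYP/6-31G(d)//B3LYP-D3(BJ)/def2-SVP in the gas phase. With another functional in place comes a reaction energy that comes to -31.5 kcal/mol in electronic energy between the separate, relaxed molecules of the two sides at PBE0-D3(BJ)/def2-SVP//B3LYP-D3(BJ)/def2-SVP in the gas phase. The remaining single point gives a reaction energy that comes to -30.4 kcal/mol in electronic energy between the separate, relaxed molecules of the two sides at ωB97X-D/6-311+G(d,p)//B3LYP-D3(BJ)/def2-SVP in the gas phase.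

Back to the pass, since that is the number a chemist planning this oxidation looks for. How far does each single point stand from the geometry's own level? Start with the basis set alone. In electronic energy in the gas phase, the change from B3LYP-D3(BJ)/def2-SVP to B3LYP-D3(BJ)/def2-TZVP//B3LYP-D3(BJ)/def2-SVP moves the barrier, counted from the separated molecules, by 0.3 kcal/mol: the two values count as about the same. Next comes the second single point. In electronic energy in the gas phase, the change from B3LYP-D3(BJ)/def2-SVP to B3LYP/6-31G(d)//B3LYP-D3(BJ)/def2-SVP raises the barrier, counted from the separated molecules, by 3.6 kcal/mol. Then the other functional on the same basis set. In electronic energy in the gas phase, the change from B3LYP-D3(BJ)/def2-SVP to PBE0-D3(BJ)/def2-SVP//B3LYP-D3(BJ)/def2-SVP raises the barrier, counted from the separated molecules, by 3.8 kcal/mol. That leaves one level. In electronic energy in the gas phase, the change from B3LYP-D3(BJ)/def2-SVP to ωB97X-D/6-311+G(d,p)//B3LYP-D3(BJ)/def2-SVP raises the barrier, counted from the separated molecules, by 6.3 kcal/mol.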